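Which bonds change, and between which labelled atoms, in the step `C[C:9](C)=[NH:2].[H]/N=[CH:4]/[CH3:3]>>[H]/N=[CH:4]\[NH:2][C:9](C)(C)[CH3:3]`? One molecule, `C[C:9](C)=[NH:2]`, is the imine of acetone: C9 bears two methyl groups and a double bond to N2, and N2 bears one hydrogen. The other, `[H]/N=[CH:4]/[CH3:3]`, is the imine of acetaldehyde: C4 bears one hydrogen and a double bond to a nitrogen that carries a hydrogen of its own, and its single bond runs to C3, the carbon of a methyl group. Sorted by what happens to the bonds, this step stands with steps that start from two molecules, from a public data set, recomputed at one level, in which likewise a carbon-carbon bond forms, a carbon-nitrogen bond forms, a carbon-carbon bond breaks and a carbon-nitrogen double bond becomes a single bond. The class takes in which changing bonds share an atom and leaves out all else in a structure; in size the members go up to 10 non-hydrogen atoms.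

C3-C4 breaks and C3-C9 forms, and the methyl group stands on C9 in place of C4. N2-C4 forms, and C9-N2 drops to a single bond. The transition state holds C3, C4, N2 and C9 in a ring of four atoms. The product, `[H]/N=[CH:4]\[NH:2][C:9](C)(C)[CH3:3]`, has three methyl groups on C9, a tert-butyl group on N2; C4 now bears two nitrogens, one by its double bond and N2 by the new single bond, beside its hydrogen.

Both barriers count from the separated molecules, at B3LYP-D3(BJ)/def2-SVP, with geometries and harmonic frequencies of that level, as ideal gases at 298.15 K and 1 atm each; in this class two molecules meet at the saddle point. A Gibbs free energy of activation adds to the electronic barrier the changes in zero-point energy, thermal enthalpy and, times minus the temperature, entropy. A correction of +13.1 kcal/mol leads from this step's barrier of 73.7 kcal/mol in electronic energy to 86.8 kcal/mol in free energy. At the saddle point the two partners travel and tumble as one body; the free motion that is lost shows in the entropy term, +13.8 kcal/mol by itself. Over 41 counted steps of the class: a median correction of +13.5 kcal/mol, +12.0 kcal/mol to +14.2 kcal/mol for four in five; this step's correction lies inside that range. An estimate for a further step of the class: its electronic barrier and 13.5 kcal/mol on top, give or take 1.5 kcal/mol; at least four counted steps in five bear that out. Tried on this step: 73.7 kcal/mol and 13.5 kcal/mol add up to 87.2 kcal/mol; the calculation gives 86.8 kcal/mol: 0.4 kcal/mol off, inside the margin. With the geometries unchanged, a better level, ωB97M-V/def2-TZVP, gives this step an electronic barrier of 80.8 kcal/mol.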